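How high is the barrier when a hydrogen passes from carbon to palladium in this alkyl complex? The step runs as follows: `[Pd:4]([Cl:2])([C@@H:5](C(OC)=O)[CH2:1]c1c(C(=O)Nc2ccncc2)sc2ccccc21)<-[P:6](C(C)C)(C(C)C)C(C)C>>[PdH:4]<-1(<-[CH:5](C(=O)OC)=[CH:1]1c1c2c(sc1C(Nc1ccncc1)=O)cccc2)(<-[P:6](C(C)C)(C(C)C)C(C)C)[Cl:2]`

The drawing shows a beta-hydride elimination at palladium. As drawn, Pd4-H1 forms, and C1-H1 breaks; C1 joins Pd4 as part of the bound alkene. The energies and coordinates were obtained with a neural network potential, OrbMol v2. In the starting complex Pd4 carries triisopropylphosphine and chloride. C5 carries a methyl ester, and C1 carries a benzothiophene whose carbon beside sulfur holds an amide to a pyridine ring. The drawing omits it, but at the start H1 and C1 are already held by Pd4, an agostic contact. An arrow marks a ligand atom that lends electrons to the metal, and neighbouring carbons with arrows are held side-on as one unit. On Pd4, C5 lies opposite P6 at the start and the former H1 opposite Cl2 at the end, and no rearranged form was computed. The bound alkene ends with its two groups on opposite sides of the double bond.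

The forecast had before it the kind of step, the drawing and a short note on the start, and no number. The forecaster reasoned that the vacant site on palladium was already filled by the C1-H1 bond, so the agostic contact had been paid for and H1 had only to slide onto the metal, with no ligand lost and no rotation needed, which pointed to a small barrier. The bulky, strongly donating phosphine was taken to keep the centre electron-rich and able to push into the breaking bond, while C1, benzylic and attached to an electron-rich sulfur heteroarene, was judged to hold H1 weakly and to tolerate positive charge. Against this stood the Pd4-C5 bond, stabilised by the ester and lost in the step, and although the electron-poor alkene was thought to hold the metal reasonably well, with the hydride opposite chloride a tolerable arrangement, the product was placed modestly uphill. A slightly uphill step led the forecaster to a late saddle point, near the product in energy. Pd4-H1 was therefore expected to be almost formed, and C1-H1 to be stretched well beyond its agostic length.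

The calculation answers first in its geometry. C1-H1 runs from 1.23 Å before the step to 1.65 Å at the saddle, and the guess for C1-H1 in the transition state, 1.47 Å, turned out 0.18 Å too short. Pd4-H1 goes from 1.55 Å at the transition state to 1.54 Å after the step, and the guess of 1.62 Å for Pd4-H1 at the saddle lay 0.07 Å too long. At the saddle point the angle C1-H1-Pd4 is 89°, after the step 70°. The remaining contacts complete the picture. Pd4-C1 moves from 2.28 Å before the step to 2.24 Å at the saddle point. Pd4-C5 is 2.05 Å before the step, 2.15 Å in the transition state and 2.29 Å after the step. C5-C1 moves from 1.47 Å before the step to 1.41 Å at the transition state and to 1.36 Å after the step. Pd4-P6 stands at 2.29 Å at the saddle, against 2.34 Å before the step and 2.24 Å after the step. Pd4-Cl2 moves from 2.33 Å through 2.37 Å at the saddle to 2.40 Å.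

The energies come next. OrbMol v2 aims to copy ωB97M-V/def2-TZVPD, and a small network taught at that level on like steps corrected the electronic energies. Electronic energies include no zero-point energy, while a hydrogen moves in this step. Energies are gas-phase electronic energy, measured from the starting minimum. The step crosses a 2.2 kcal/mol barrier. The barrier comes from a single initial conformer. The guess for the barrier, 6.0 kcal/mol, turned out 3.8 kcal/mol too high. Counted from the start, the final form is 2.4 kcal/mol lower, and the guess for end minus start, 4.0 kcal/mol, came out 6.4 kcal/mol too high. In one direction, forward or back, the barrier is near the error of the method.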